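In `Fc1c(F)c(F)c(-[c:5]2nc[cH:1][n:3][n:8]2)c(F)c1F.c1csc([C:2]#[CH:7])c1>>Fc1c(F)c(F)c(-[c:5]2nc[cH:1][cH:7][c:2]2-c2cccs2)c(F)c1F.[N:3]#[N:8]`, C5 of the six-membered ring on the left carries a pentafluorophenyl ring and is bonded to N8, while C1 carries a hydrogen and is bonded to N3. That ring holds three nitrogen atoms, and N3 and N8 are neighbours. In the alkyne, C2 carries a thiophene ring and C7 carries a hydrogen. Reading across the arrow, C5-C2 and C1-C7 form, C5-N8 and N3-C1 break, N3 and N8 leave as dinitrogen, and a pyridine ring remains.

As drawn, from left to right, this step is a Diels-Alder reaction of a triazine or pyridazine with an alkyne in which dinitrogen leaves in the same kinetic step. From the saddle point the path followed at this level leads down to the aromatic ring and dinitrogen and passes the bicyclic adduct's geometry without stopping at a minimum.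

How high is the saddle point of this step, and does the answer stay one number when the kind of energy or the level of theory changes? Energies are given in electronic energy at ωB97M-V/def2-TZVP//B3LYP-D3(BJ)/def2-SVP in the gas phase and a barrier is counted from the separated molecules, unless something else is named. The calculation puts the step at a 23.4 kcal/mol barrier at ωB97M-V/def2-TZVP//B3LYP-D3(BJ)/def2-SVP in the gas phase, in electronic energy, above the separated molecules.

What happens to that number as each further term enters? Next comes a 23.9 kcal/mol barrier at ωB97M-V/def2-TZVP//B3LYP-D3(BJ)/def2-SVP in the gas phase, in electronic energy with zero-point energy, above the separated molecules. One term on, the step shows a 23.4 kcal/mol barrier at ωB97M-V/def2-TZVP//B3LYP-D3(BJ)/def2-SVP in the gas phase, in enthalpy, above the separated molecules.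

Where does free energy place the same saddle point? The step has a 38.3 kcal/mol barrier at ωB97M-V/def2-TZVP//B3LYP-D3(BJ)/def2-SVP in the gas phase, in free energy (harmonic, 1 atm), above the separated molecules. The treatment of the low modes gives a 39.0 kcal/mol barrier at ωB97M-V/def2-TZVP//B3LYP-D3(BJ)/def2-SVP in the gas phase, in free energy (low modes after Grimme, 1 atm), above the separated molecules.

What remains is the reference state. The standard state of a free energy for dissolved molecules is the fixed reference concentration at which each molecule's free energy is counted. With that choice, the harmonic treatment gives a 36.4 kcal/mol barrier at ωB97M-V/def2-TZVP//B3LYP-D3(BJ)/def2-SVP in the gas phase, in free energy (harmonic, 1 M), above the separated molecules. The low-mode treatment gives a 37.2 kcal/mol barrier at ωB97M-V/def2-TZVP//B3LYP-D3(BJ)/def2-SVP in the gas phase, in free energy (low modes after Grimme, 1 M), above the separated molecules.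

And the level of theory, with the structures held fixed? On the geometries optimised at B3LYP-D3(BJ)/def2-SVP, the saddle point's and those of the minima on both sides, the barrier in electronic energy above the separated molecules in the gas phase comes to 11.9 kcal/mol at B3LYP-D3(BJ)/def2-SVP, 17.4 kcal/mol at B3LYP-D3(BJ)/def2-TZVP, 18.0 kcal/mol at M06-2X/6-31G(d), 15.5 kcal/mol at PBE0-D3(BJ)/def2-TZVP and 23.4 kcal/mol at ωB97M-V/def2-TZVP.

How does each of these stand against the level of the geometries themselves? For the first comparison, in electronic energy in the gas phase, the change from B3LYP-D3(BJ)/def2-SVP to B3LYP-D3(BJ)/def2-TZVP//B3LYP-D3(BJ)/def2-SVP raises the barrier, counted from the separated molecules, by 5.5 kcal/mol. For the second, in electronic energy in the gas phase, the change from B3LYP-D3(BJ)/def2-SVP to M06-2X/6-31G(d)//B3LYP-D3(BJ)/def2-SVP raises the barrier, counted from the separated molecules, by 6.1 kcal/mol. For the third, in electronic energy in the gas phase, the change from B3LYP-D3(BJ)/def2-SVP to PBE0-D3(BJ)/def2-TZVP//B3LYP-D3(BJ)/def2-SVP raises the barrier, counted from the separated molecules, by 3.6 kcal/mol.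

Where does the step lead once the saddle point is passed? The step has a reaction energy of -91.9 kcal/mol at B3LYP-D3(BJ)/def2-SVP in the gas phase, in electronic energy, between the minima at the two ends of the path. It also has a reaction energy of -96.5 kcal/mol at ωB97M-V/def2-TZVP//B3LYP-D3(BJ)/def2-SVP in the gas phase, in electronic energy, between the minima at the two ends of the path.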